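`O=[C:8]1[CH2:7][CH:9](C(F)(F)F)[CH2:1]1>>O=[C:8]=[CH2:7].FC(F)(F)[CH:9]=[CH2:1]`

`O=[C:8]1[CH2:7][CH:9](Br)[CH2:1]1>>O=[C:8]=[CH2:7].Br[CH:9]=[CH2:1]`

The two reactions shown share their class: either one, taken from left to right as drawn, is a [2+2] cycloreversion of a cyclobutanone to a ketene and an alkene.

One change separates the two drawings: the trifluoromethyl member has a trifluoromethyl group on C9, and the bromo member has a bromine atom there. Reading each reaction from the left: one molecule, a cyclobutanone, with its four-membered ring. On the right: two molecules, the ketene and an alkene, and no ring. Gone are C7-C9 and C1-C8; both of those bonds break. C7-C8 rises to a double bond, which makes C8, the carbonyl carbon on the left, the ketene carbon bonded to oxygen and C7. C9-C1 rises to a double bond too, and that is the alkene. Note for later: the varied group sits directly on C9, an atom whose bonds change, on both sides. On the left, C9 is a ring carbon bonded to C7 and C1. On the right, C9 is an alkene carbon, and the ketene carries no varied group.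

Reaction energies are ranked with their signs, the more negative being the lower, and not ranked at 1.0 kcal/mol or less apart; neither the level nor the medium changes: each number is a reaction energy at B3LYP-D3(BJ)/def2-SVP in the gas phase; reactants and products keep the structures optimised at B3LYP-D3(BJ)/def2-SVP, where their harmonic frequencies are computed as well; right-hand side less left-hand side, taken between the separate, relaxed molecules of the two sides: that is either member's reaction energy; in the free energies the temperature is 298.15 K and each molecule is an ideal gas at 1 atm; where one molecule becomes two, vibration is traded for the free motion of a further molecule, and the entropy so gained puts the reaction energy in free energy below the electronic one.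

In electronic energy, 30.4 kcal/mol is computed as the reaction energy of the trifluoromethyl member, 27.7 kcal/mol as that of the bromo member; the two differ by 2.7 kcal/mol, with the bromo member the lower.

In free energy the reaction energy of the trifluoromethyl member is 14.0 kcal/mol and that of the bromo member 11.5 kcal/mol: the bromo member is lower in reaction energy by 2.5 kcal/mol.

The difference, the bromo member's reaction energy less the trifluoromethyl member's, is itself a reaction energy: that of a formal exchange, the bromo member's reaction run forwards and the trifluoromethyl member's run backwards.

The trifluoromethyl member's reaction energy shifts by -16.4 kcal/mol between electronic energy and free energy; the bromo member's shifts by -16.2 kcal/mol; the difference between the two changes by 0.2 kcal/mol, from -2.7 kcal/mol to -2.5 kcal/mol.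

In this class, where 49 pairs of 48 reactions are counted, the median shift of a reaction energy is 16.2 kcal/mol in size, the median change of a difference 0.4 kcal/mol; eight in ten differences change by 0.7 kcal/mol or less; for the 38 pairs that can be ranked in electronic energy, the ranking in free energy is the same in 38, reversed in none and too close to call in none; that count includes this pair.

Looking ahead to the next pair of this class, estimate the difference in free energy by the one in electronic energy; eight times out of ten the two lie within 0.7 kcal/mol; the lower member stays the lower in 38 of 38 pairs that can be ranked; the 0.4 kcal/mol of a difference compares with 16.2 kcal/mol for a reaction energy on its own: at least double; the counts compare one setting with the other and give no verdict on the harmonic treatment.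

Held against that rule, this pair's difference changes by 0.2 kcal/mol, within the rule's 0.7 kcal/mol; the ranking is the same both times: the bromo member lies lower in electronic energy and in free energy.

How often such an estimate holds was counted on some computed cases of the class; for further cases it may hold less often.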